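The step is drawn as `CCC[C:1]#[N+:8][S-:2].CCS[CH:3]=[CH2:5]>>CCC[C:1]1=[N:8][S:2][CH2:5][C@@H:3]1SCC`. The step drawn here, read from left to right, is a 1,3-dipolar cycloaddition of a nitrile sulfide to an alkene.

On the left, the nitrile sulfide carries a straight propyl chain on C1, the carbon of its triple bond to N8; N8 bears a formal positive charge and the terminal sulfur S2 a formal negative one. The alkene has two unlike ends. C3 holds one hydrogen and an ethylthio group, attached through its sulfur, whereas C5 is a methylene end with two hydrogens. Two bonds form: C1-C3 joins the propyl-bearing carbon to the sulfur-substituted alkene carbon, and S2-C5 joins the terminal sulfur to the methylene end. C3-C5 drops to a single bond. C1-N8, triple on the left, is drawn double on the right. The product is a neutral five-membered ring of C1, N8, S2, C5 and C3. C3 is now a stereocentre, drawn as one configuration.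

No structure was relaxed in a solvent model: each such model acts on the gas-phase geometries as they are; the level is B3LYP-D3(BJ)/def2-SVP throughout, and the kind of energy is electronic; a barrier is counted from the separated molecules. The barrier of this step is 3.4 kcal/mol in the gas phase, 7.7 kcal/mol in a conductor-like polarizable continuum model of acetonitrile, a shift of +4.3 kcal/mol with the change of medium. Across the 570 steps counted in this class, the shifts centre on a median of +2.6 kcal/mol, with eight of ten inside +1.7 kcal/mol to +4.4 kcal/mol; this step is one of the counted; it lies within that span. Where a further step of this class comes in, to get the barrier in the conductor-like model of acetonitrile, add 2.6 kcal/mol to the one in the gas phase; the margin on that is 1.8 kcal/mol, the farthest that the span runs from its median; the margin speaks of the shift alone and leaves open whether the continuum model is right; at 1.8 kcal/mol the margin is over half of the median's 2.6 kcal/mol: the rule says which way the barrier shifts rather than how far. For the step at hand, 3.4 kcal/mol plus 2.6 kcal/mol gives 6.0 kcal/mol, beside 7.7 kcal/mol computed in the conductor-like model of acetonitrile, so that 1.7 kcal/mol lies between the two, inside the margin; had nothing been added, 4.3 kcal/mol would lie between the two.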